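The drawn reaction, `CC(C)C[N+:2]([B-:4](Cl)(Cl)[CH2:7][CH:9]=[CH2:1])=[CH2:6]>>CC(C)C[N:2]([B:4](Cl)Cl)[CH2:6][CH2:1][CH:9]=[CH2:7]`, has two chlorine atoms and an allyl group on boron B4, and an isobutyl group and a doubly bonded methylene group on nitrogen N2.

The step drawn here, read from left to right, is a transfer of the allyl group from boron to the imine carbon within the adduct of an allylborane with an imine, over a ring of six, giving an aminoborane.

In the adduct, B4 carries a negative formal charge and N2 a positive one, and a single bond, B4-N2, joins them. The allyl group is attached to boron through its methylene carbon C7. C9 is its inner carbon, and C1 is its terminal methylene carbon, joined to C9 by a double bond. C6 is the imine carbon, double-bonded to N2 and bearing two hydrogens. The new carbon-carbon bond C1-C6 forms between two methylene carbons, and C7-B4 breaks. C1-C9 drops to a single bond, C9-C7 rises to a double bond, and N2-C6 drops to a single bond. In the aminoborane, neither formal charge remains, boron has three neighbours, and a chain runs from N2 through C6, C1 and C9 to C7, a terminal methylene carbon.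

Barriers are told in electronic energy, at B3LYP-D3(BJ)/def2-SVP; nothing was optimised in a solvent model: the gas-phase geometries are kept, and the energy in such a model is computed on them as they are; every barrier is taken from the reactant at its lowest located minimum. For this step a barrier of 6.0 kcal/mol in the gas phase stands beside one of 7.4 kcal/mol in a conductor-like polarizable continuum model of acetonitrile, a shift of +1.4 kcal/mol with the change of medium. Among the steps counted for the class, 81 in all, the shifts centre on a median of +2.1 kcal/mol, with eight of ten inside +0.9 kcal/mol to +3.2 kcal/mol; this step, itself counted, lies within that span. When a further step of the class is taken up, to get the barrier in the conductor-like model of acetonitrile, add 2.1 kcal/mol to the one in the gas phase; the margin that goes with the estimate is 1.2 kcal/mol (so far does the span reach from its median); the margin takes up the spread of the shift: how near a continuum model comes to a real solvent is another matter; with 1.2 kcal/mol of margin on 2.1 kcal/mol, eight cases of ten share the sign of the shift, while its size runs from +0.9 kcal/mol to +3.2 kcal/mol. For the step at hand, 6.0 kcal/mol plus 2.1 kcal/mol gives 8.1 kcal/mol; the calculation in the conductor-like model of acetonitrile gives 7.4 kcal/mol, and that leaves 0.7 kcal/mol, inside the margin; the barrier in the gas phase, left as it is, lies 1.4 kcal/mol from the value computed in the conductor-like model of acetonitrile.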